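`C=[C:8]=[N+:6]([C-:9]=C)[CH2:2]O>>C=[C:8]([N:6]=[C:9]=C)[CH2:2]O` is the step as drawn. Of the atoms around the positively charged nitrogen, is it the carbon drawn with the negative charge whose charge changes most on the way to the transition state?

The starting material has a nitrogen that bears three groups: a cumulated pair of double bonds, a vinyl carbon drawn as an anion, and a hydroxymethyl group. In the product the hydroxymethyl group sits on carbon. C2-C8 forms and C2-N6 breaks.

Atom by atom, the IAO charge, at B3LYP-D3(BJ)/def2-SVP, in e at the reactant end of the path, then at the transition state, then at the product end: C9 -0.22, -0.08, 0.20; N6 0.01, -0.07, -0.21; C2 0.08, -0.01, -0.04; C8 0.06, 0.07, 0.10. C9 is the vinyl carbon drawn with the negative charge in the starting material, bonded to N6 and to a terminal methylene group, and among the labelled atoms C9 has become more positive by 0.14 e on the way to the transition state, more than any other. C9 is attached to N6, one end of C2-N6, and sits next to that bond. Summed without regard to sign, the charge on the labelled atoms is smaller at the transition state than at either end of the path.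

The Wiberg bond orders (IAO basis, at B3LYP-D3(BJ)/def2-SVP) of the bonds that change, again at the reactant end of the path, the transition state and the product end: C2-C8 0.01, 0.21, 0.98; C2-N6 0.88, 0.26, 0.02; N6-C9 1.15, 1.58, 2.01; C8-N6 1.54, 1.57, 1.05. C2 is the methylene carbon of the hydroxymethyl group, N6 the nitrogen it leaves and C8 the central carbon of the cumulated unit, itself bonded to N6; at the transition state C2-N6, which breaks, has gone through 72% of its change in bond order, the most among the bonds that form or break, and C2-C8, which forms, through 20%, the least. Over the bonds that form or break (C2-C8 and C2-N6), and not over those that only change their order, the synchronicity at the transition state comes to 0.44; at 1 all of them would have gone through the same share of their change in bond order. C2-N6 makes up 69% of the stretching of the two forming and breaking bonds in the transition state's imaginary mode (488i cm-1): the largest share.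

For the hydroxymethyl group to travel from N6 to C8, the calculation gives a 41.2 kcal/mol barrier in electronic energy above the minimum at the reactant end of the path at ωB97M-V/def2-TZVP//B3LYP-D3(BJ)/def2-SVP in the gas phase.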